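Start with the two molecules as drawn. In the diene `C1CC12[CH:1]=[CH:8][CH:7]=[CH:6]2`, C1 and C6 each carry one hydrogen, and each stands next to the spiro carbon, the atom shared by the five-membered ring and a cyclopropane. C1 is double-bonded to C8, C6 is double-bonded to C7, and a single bond joins C8 and C7. In the aldehyde `c1coc([CH:9]=[O:5])n1`, C9 carries one hydrogen, a double bond to O5 and an oxazole ring, attached through the ring carbon that lies between oxygen and nitrogen. What sits beside the reacting atoms, then? You have a spiro cyclopropane on one partner and an oxazole on the other.

What has to happen? Here is the reaction as drawn: `C1CC12[CH:1]=[CH:8][CH:7]=[CH:6]2.c1coc([CH:9]=[O:5])n1>>c1coc([C@H:9]2[C@@H:1]3C4(CC4)[C@@H:6]([CH:7]=[CH:8]3)[O:5]2)n1`. Two bonds form, C1-C9 and C6-O5, and the reacting atoms C1, C8, C7, C6, O5 and C9 make a ring of six atoms. C9-O5 drops to a single bond, C1-C8 and C7-C6 drop to single bonds, and C8-C7 rises to a double bond. In each product, C1 and C6 are linked three ways: through the spiro carbon, through C8 and C7, and through C9 and O5.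

Where is the fork? Both paths make the same bonds and go by different names: the endo path ends in `C1=C[C@H]2O[C@@H](c3ncco3)[C@@H]1C21CC1`, the exo path in `C1=C[C@H]2[C@H](c3ncco3)O[C@@H]1C21CC1`.

What would you guess from these structures alone? The forecaster reasoned that the flat oxazole ring could interact with the developing orbitals of the diene on the endo path. It reasoned that the methylene groups of the cyclopropane would press on a substituent on the exo path. The forecaster expected that the endo path would have the lower barrier, and it guessed a figure for the gap.

The setting, unless another is named: electronic energy, ωB97M-V/def2-TZVP//B3LYP-D3(BJ)/def2-SVP, the gas phase, with a barrier measured from the separated molecules. The blind forecast that the endo path would have the lower barrier holds: the barrier in electronic energy above the separated molecules at ωB97M-V/def2-TZVP//B3LYP-D3(BJ)/def2-SVP in the gas phase on the endo path, 18.4 kcal/mol, is lower than that on the exo path, 19.5 kcal/mol. As for the size of the gap, the blind forecast of 1.5 kcal/mol for the gap by which the endo path would lie below the other, both barriers taken in electronic energy above the separated molecules at ωB97M-V/def2-TZVP//B3LYP-D3(BJ)/def2-SVP in the gas phase, came out 0.4 kcal/mol too large, which counts as a hit.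

Now follow each path to its saddle point. Bond orders are Wiberg bond orders in the IAO basis, at B3LYP-D3(BJ)/def2-SVP. What do the two new bonds look like there? The endo path has 1.98 Å for C1-C9 and 1.97 Å for C6-O5 at the endo transition state. The exo path has 1.97 Å for C1-C9 and 2.01 Å for C6-O5 at the exo transition state.

How far has each path come? The transition state is central in both paths, and the two paths are about the same in the C1-C9 distance, the share of its change in bond order that C1-C9 has made and the share of its change in bond order that C6-O5 has made, all at the transition state. Does anything set the two saddle points apart? Look at the bond to oxygen: C6-O5 at the exo transition state, 2.01 Å, is longer than that bond at the endo transition state, 1.97 Å.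

Where does that leave the two paths? The endo path is favoured over the exo path, of the paths computed: the barrier in electronic energy above the separated molecules at ωB97M-V/def2-TZVP//B3LYP-D3(BJ)/def2-SVP in the gas phase of the endo path lies 1.1 kcal/mol below that of the exo path.

And what about the products? The reaction energy in electronic energy between the separate, relaxed molecules of the two sides at ωB97M-V/def2-TZVP//B3LYP-D3(BJ)/def2-SVP in the gas phase on the exo path, -9.4 kcal/mol, and that on the endo path, -8.8 kcal/mol, are about the same. Finally, the barrier in electronic energy above the separated molecules at B3LYP-D3(BJ)/def2-SVP in the gas phase on the exo path, 17.5 kcal/mol, and that on the endo path, 16.6 kcal/mol, are about the same.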